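`C=[CH:1]CC(N)[C:9](N)=[O:8]`

Two groups sit on one short carbon chain in this step: a primary amide, whose carbonyl carbon is C9, and a terminal alkene, whose inner carbon is C1 and carries the hydrogen H1. The step as drawn is `C=[CH:1]CC(N)[C:9](N)=[O:8]>>C=[C:1]1CC(N)[C:9]1(N)[OH:8]`. Steps of two public data sets, computed anew, with the same pattern of forming, breaking and order-changing bonds between the same elements make up its class.

The reactant `C=[CH:1]CC(N)[C:9](N)=[O:8]` is an open chain of five carbons. At one end stands the amide: C9 bears an amino group and a double bond to O8, and its third bond goes to a carbon that carries an amino group of its own. At the other end stands the alkene: C1 bears H1, a double bond to a terminal methylene carbon, and a single bond to a chain methylene. Two carbons lie between C1 and C9: that chain methylene and the carbon with the second amino group. No atom carries a formal charge on either side of the step.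

Two bonds form and one breaks. H1 leaves C1 and goes to O8: C1-H1 breaks and O8-H1 forms. C9-C1 forms, a new carbon-carbon bond between the alkene carbon and the carbonyl carbon, and C9-O8 drops to a single bond. Both amino groups stay as they are: no bond to either nitrogen changes as drawn. At the saddle point the reacting atoms C1, H1, O8 and C9 form a ring of four atoms.

The product `C=[C:1]1CC(N)[C:9]1(N)[OH:8]` holds a new ring of four carbons. C1 now bears the methylene carbon outside that ring, still doubly bonded, and C9 bears a hydroxyl group beside its amino group.

On geometries from B3LYP-D3(BJ)/def2-SVP throughout: electronic energies in the gas phase, with barriers from the minimum at the reactant end of the path. 81.6 kcal/mol at B3LYP/def2-SVP, 81.2 kcal/mol at B3LYP-D3(BJ)/def2-SVP: this step's barrier moves by -0.4 kcal/mol between the two. For that change the class's median is -0.5 kcal/mol over 95 steps computed alike; eight of ten lie between -1.4 kcal/mol and 0.0 kcal/mol; this step lies inside that span. Between B3LYP/def2-SVP and B3LYP-D3(BJ)/def2-SVP the class's median move is small, -0.5 kcal/mol: on a next step of this class computed alike it is the allowance that counts: 0.9 kcal/mol around the barrier at B3LYP/def2-SVP with the median added, as in eight of ten or more of these steps. For this step the sum is 81.1 kcal/mol and the barrier at B3LYP-D3(BJ)/def2-SVP 81.2 kcal/mol: 0.1 kcal/mol apart, within the allowance; without the median added the miss is 0.4 kcal/mol; this step is one of the 95 steps counted.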